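Here is the step for today, so put it on your page and keep it there: `COC(=O)[c:8]1c(=O)o[cH:7][cH:9][cH:3]1.CS[C:4](C)=[CH2:2]>>COC(=O)[C@:8]12C(=O)O[C@H:7]([CH:9]=[CH:3]1)[CH2:2][C@:4]2(C)SC`. What was the first thought of a forecaster who saw only these structures? The forecaster pictured the ring as a four-carbon diene running from C8 through C3 and C9 to C7, with C4 and C2 as the two-carbon unit. The step drawn here, read from left to right, is a Diels-Alder reaction of a 2-pyrone with an alkene. Partner A is `COC(=O)[c:8]1[cH:3][cH:9][cH:7]oc1=O`, which bears C3, C7, C8 and C9, and partner B is `[CH2:2]=[C:4](C)SC`, which bears C2 and C4.

Now read the drawing with me. C8 carries the ester group and is bonded to the lactone carbonyl carbon. C7 is bonded to the ring oxygen. C4 carries sulfur and a methyl group, and C2 is a methylene end. Two bonds form, C8-C4 and C7-C2. In the ring, C3-C9 rises to a double bond, and C8-C3 and C9-C7 each drop to a single bond. C4-C2 drops to a single bond too. What do you get in the product? C8 ends up bonded to four carbons, and the lactone bridge links C8 to C7.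

What would a reader of these structures say about the two new bonds? The forecaster judged the pyrone electron-poor and the alkene electron-rich. It reasoned that C2 would be the nucleophilic end of the alkene. It expected C2 to reach for C7, the most electrophilic end of the diene. C7-C2 should therefore be well advanced at the transition state. The forecaster expected C8-C4 to stay long, because both of its carbons would become quaternary and the orbital match at those ends would be poor.

And how high should the climb be? The forecaster reasoned that the match between the partners would lower the electronic cost. It expected ring closure to demand ordering and to cost the pyrone ring its stabilization, with an entropic penalty on top. What about the look of the transition state? The forecaster reasoned that one bond would be substantially formed and the other would not. It concluded that the transition state would be central along the path.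

Turn now to the calculation, and fix the convention: unless something else is named, an energy here is a free energy (low modes after Grimme, 1 M) at ωB97M-V/def2-TZVP on geometries from B3LYP-D3(BJ)/def2-SVP in the gas phase, and a barrier is counted from the complex of the two partners. Start with the frontier orbitals of the two partners. Partner A offers the HOMO of partner A at -6.9 eV at B3LYP-D3(BJ)/def2-SVP and the LUMO of partner A at -2.5 eV at B3LYP-D3(BJ)/def2-SVP. On the other side stand the HOMO of partner B at -5.8 eV at B3LYP-D3(BJ)/def2-SVP and the LUMO of partner B at 0.1 eV at B3LYP-D3(BJ)/def2-SVP. Which pairing of orbitals stands closer in energy? The gap from the HOMO of partner A to the LUMO of partner B at B3LYP-D3(BJ)/def2-SVP, 7.0 eV, is larger than the gap from the HOMO of partner B to the LUMO of partner A at B3LYP-D3(BJ)/def2-SVP, 3.4 eV.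

What does the path look like? The path has a single stage, and the saddle point on it has a single imaginary frequency of 431i cm-1. How high is that saddle point? The calculation gives a 23.7 kcal/mol barrier in free energy (low modes after Grimme, 1 M) above the complex of the two partners at ωB97M-V/def2-TZVP//B3LYP-D3(BJ)/def2-SVP in the gas phase. The blind forecast of 23.0 kcal/mol for the barrier in free energy (low modes after Grimme, 1 M) above the complex of the two partners at ωB97M-V/def2-TZVP//B3LYP-D3(BJ)/def2-SVP in the gas phase was 0.7 kcal/mol too low, which counts as a hit. End to end, the step comes with a reaction energy of -13.5 kcal/mol in free energy (low modes after Grimme, 1 M) between the minima at the two ends of the path at ωB97M-V/def2-TZVP//B3LYP-D3(BJ)/def2-SVP in the gas phase.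

Now take the forming bonds at the saddle point, one at a time. The optimised structure has a C7-C2 distance of 1.90 Å at the transition state. The forecast of 2.05 Å for C7-C2 was 0.15 Å too long, which counts as a hit. The partner bond shows a C8-C4 distance of 2.95 Å. The forecast of 2.70 Å for C8-C4 was 0.25 Å too short. For comparison, the finished bonds come out with a C7-C2 distance of 1.53 Å at the product end of the path and a C8-C4 distance of 1.60 Å.

To go beyond distances you need a convention for the electrons: the charges are IAO charges and the bond orders are of Wiberg's kind, in the IAO basis, at B3LYP-D3(BJ)/def2-SVP. What do the forming bonds have at the saddle point? You find a bond order of 0.55 for C7-C2 at the transition state and a bond order of 0.12 for C8-C4. And the bonds of the old framework? The ring carries a bond order of 1.51 for C3-C9, a bond order of 1.33 for C8-C3 and a bond order of 1.23 for C9-C7. The alkene unit has a bond order of 1.37 for C4-C2.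

How far along are the forming bonds, then? C7-C2 has covered 55% of the way to its product bond order. C8-C4 has covered 12% of the way to its product bond order. On average the two forming bonds stand at 34% of their change in bond order. The vibration across the saddle point adds its own numbers. Of the stretching of the two forming bonds in the imaginary mode, C7-C2 makes up 93%. Of the stretching of the two forming bonds in the imaginary mode, C8-C4 makes up 7%. The pair of forming bonds has a synchronicity of 0.37 at the transition state. The blind forecast that the transition state would be central does not hold: this is an early transition state.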